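`CC(=O)[CH:1]=[N+:6]=[N-:4].FC(F)(F)[C:3]#[C:7]C(F)(F)F`

The diazo carbon C1 carries a hydrogen and an acetyl group, and it is bonded to N6, which is bonded in turn to the terminal nitrogen N4. Both alkyne carbons, C3 and C7, carry a trifluoromethyl group. The step as drawn is `CC(=O)[CH:1]=[N+:6]=[N-:4].FC(F)(F)[C:3]#[C:7]C(F)(F)F>>CC(=O)[C@H:1]1[N:6]=[N:4][C:7](C(F)(F)F)=[C:3]1C(F)(F)F`. As drawn, from left to right, this step is a 1,3-dipolar cycloaddition of a diazo compound to an alkyne. Two bonds form, C1-C3 and N4-C7, and they close a five-membered ring of C1, N6, N4, C7 and C3. In the drawn product, C1-N6 is a single bond, while N6-N4 and C3-C7 are double bonds. The transition state is s-trans: the oxygen of the carbonyl group on C1 lies on the side of its bond to C1 away from the double bond C1-N6.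

From these structures, the forecaster reasoned that the acetyl group would drain electron density from the diazo partner and push the barrier up. It reasoned that the two trifluoromethyl groups would pull density out of the triple bond and bring the barrier back down. The forecaster judged the pull on the alkyne to outweigh the effect of the acetyl group. The forecaster reasoned that two pi bonds would become two sigma bonds and that the loss of conjugation at C1 would temper the energy released.

How high is the saddle point above the two molecules? An energy convention comes first: what follows is electronic energy at ωB97M-V/def2-TZVP on geometries from B3LYP-D3(BJ)/def2-SVP in the gas phase, with each barrier counted from the separated molecules, wherever nothing else is named. The calculation arrives at a barrier of 10.7 kcal/mol above the separated molecules, in electronic energy at ωB97M-V/def2-TZVP//B3LYP-D3(BJ)/def2-SVP in the gas phase. The blind forecast of 16.0 kcal/mol for the barrier in electronic energy above the separated molecules at ωB97M-V/def2-TZVP//B3LYP-D3(BJ)/def2-SVP in the gas phase lies 5.3 kcal/mol over the calculated value.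

The level of theory comes next. One set of structures, the saddle point and the minima on both sides as optimised at B3LYP-D3(BJ)/def2-SVP, gives a barrier in electronic energy above the separated molecules in the gas phase of 7.2 kcal/mol at B3LYP-D3(BJ)/def2-SVP, 11.5 kcal/mol at B3LYP-D3(BJ)/def2-TZVP, 12.3 kcal/mol at M06-2X/def2-TZVP, 10.2 kcal/mol at PBE0-D3(BJ)/def2-TZVP and 10.7 kcal/mol at ωB97M-V/def2-TZVP. One comparison stays within a single functional: set against B3LYP-D3(BJ)/def2-SVP, B3LYP-D3(BJ)/def2-TZVP//B3LYP-D3(BJ)/def2-SVP raises the barrier, counted from the separated molecules, by 4.3 kcal/mol; both barriers are in electronic energy in the gas phase. A second comparison brings in another functional: set against B3LYP-D3(BJ)/def2-SVP, M06-2X/def2-TZVP//B3LYP-D3(BJ)/def2-SVP raises the barrier, counted from the separated molecules, by 5.1 kcal/mol; both barriers are in electronic energy in the gas phase. The third runs the same way: set against B3LYP-D3(BJ)/def2-SVP, PBE0-D3(BJ)/def2-TZVP//B3LYP-D3(BJ)/def2-SVP raises the barrier, counted from the separated molecules, by 3.0 kcal/mol; both barriers are in electronic energy in the gas phase.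

Where does the step lead? The path ends with a reaction energy that comes to -49.2 kcal/mol between the minima at the two ends of the path, in electronic energy at ωB97M-V/def2-TZVP//B3LYP-D3(BJ)/def2-SVP in the gas phase. The geometry's own level has a reaction energy that comes to -44.4 kcal/mol between the minima at the two ends of the path, in electronic energy at B3LYP-D3(BJ)/def2-SVP in the gas phase. The separated sides show a reaction energy that comes to -54.0 kcal/mol between the separate, relaxed molecules of the two sides, in electronic energy at ωB97M-V/def2-TZVP//B3LYP-D3(BJ)/def2-SVP in the gas phase. The blind forecast of -44.0 kcal/mol for the reaction energy in electronic energy between the separate, relaxed molecules of the two sides at ωB97M-V/def2-TZVP//B3LYP-D3(BJ)/def2-SVP in the gas phase lies 10.0 kcal/mol over the calculated value.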